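Groups on the reacting atoms first, straight off the drawing: `N#Cc1ccc(C[N+:2]([B-:5](F)(F)[CH2:6][CH:4]=[CH2:3])=[CH2:8])cc1>>N#Cc1ccc(C[N:2]([B:5](F)F)[CH2:8][CH2:3][CH:4]=[CH2:6])cc1`. The step drawn here, read from left to right, is a transfer of the allyl group from boron to the imine carbon within the adduct of an allylborane with an imine, over a ring of six, giving an aminoborane.

In the adduct, N2 carries a formal plus charge and has three partners: the methylene carbon C8, joined to it by a double bond; boron B5; and a benzyl group whose benzene ring bears a cyano group para to the benzylic carbon. That benzylic carbon is a methylene too, standing between N2 and the ring. B5 carries a formal minus charge and has four partners: N2, two fluorines and C6. The two formal charges sit on neighbouring atoms, and the net charge of the adduct is zero. C6 is a methylene carbon, singly bonded to C4. C4 bears one hydrogen and is double-bonded to C3, the methylene end of the allyl group. C3 and C8 both carry two hydrogens and no other substituent.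

Going over to the aminoborane, C3-C8 forms and C6-B5 breaks. C4-C6 rises to a double bond. C3-C4 drops to a single bond, and N2-C8 drops to a single bond as well. In the aminoborane neither N2 nor B5 has a formal charge, and B5 has three partners. The four-carbon chain on N2 runs from C8 through C3 and C4 to C6.

Every barrier is taken from the reactant at its lowest located minimum; the level is B3LYP-D3(BJ)/def2-SVP throughout, and the kind of energy is electronic; nothing was optimised in a solvent model: the gas-phase geometries are kept, and the energy in such a model is computed on them as they are. For this step a barrier of 4.7 kcal/mol in the gas phase stands beside one of 6.1 kcal/mol in a conductor-like polarizable continuum model of acetonitrile, a shift of +1.4 kcal/mol with the change of medium. Among the steps counted for the class, 81 in all, the median of the shifts is +2.1 kcal/mol, and +0.9 kcal/mol to +3.2 kcal/mol is the span of eight in ten; this step, itself counted, lies within that span. If a further step of this class is in question, its barrier in the gas phase plus 2.1 kcal/mol stands for the one in the conductor-like model of acetonitrile; the margin on that is 1.2 kcal/mol, the span's greatest distance from the median; what the margin covers is the shift's spread among the counted steps, not a model's error; with 1.2 kcal/mol of margin on 2.1 kcal/mol, eight cases of ten share the sign of the shift, while its size runs from +0.9 kcal/mol to +3.2 kcal/mol. With this step's own numbers the rule reads 4.7 kcal/mol plus 2.1 kcal/mol, or 6.8 kcal/mol; computed in the conductor-like model of acetonitrile, the barrier is 6.1 kcal/mol, a distance of 0.7 kcal/mol, inside the margin; without the 2.1 kcal/mol of the rule the gap is 1.4 kcal/mol.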